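The bonds to be made in `CC(=O)/[CH:5]=[N+:4](/C)[O-:1].O=[N+]([O-])[C:7]1=[CH:3]CCC1>>CC(=O)[C@@H:5]1[N:4](C)[O:1][C@@:7]2([N+](=O)[O-])CCC[C@@H:3]12` are C5-C3 and O1-C7. No bond is drawn as breaking outright. C5-N4 drops to a single bond, and C3-C7 drops to a single bond.

On the left stands the nitrone `CC(=O)/[CH:5]=[N+:4](/C)[O-:1]`, in which C5 carries one hydrogen and the acetyl group, N4 carries the methyl group and the positive formal charge, and O1 carries the negative formal charge. Its partner is the alkene `O=[N+]([O-])[C:7]1=[CH:3]CCC1`, in which C7 carries the nitro group and C3 carries one hydrogen. The double bond of this alkene lies in a five-membered carbon ring, closed by three methylene groups. In the product `CC(=O)[C@@H:5]1[N:4](C)[O:1][C@@:7]2([N+](=O)[O-])CCC[C@@H:3]12`, C5 is bonded to C3 and O1 to C7, and the atoms C5, N4, O1, C7 and C3 make up a new ring. C5 keeps the acetyl group, N4 keeps the methyl group, and C7 keeps the nitro group.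

As drawn, from left to right, this step is a 1,3-dipolar cycloaddition of a nitrone to an alkene. The ring that holds the reacting double bond sits under the dipole's middle atom, and the group on that ring's reacting carbon points away from that atom.

For the path itself, here the level is B3LYP-D3(BJ)/def2-SVP in the gas phase, energies are told in electronic energy and a barrier is measured from the complex of the two partners, save where something else is named. Bond orders are Wiberg bond orders in the IAO basis and charges are IAO charges. In the computed path, the pairs to watch are C5 with C3 and O1 with C7. 2% into the stretch of the path in which the bonds change, the electronic energy at B3LYP-D3(BJ)/def2-SVP in the gas phase stands at 7.4 kcal/mol above the complex of the two partners; C5-C3 is 2.62 Å long (bond order 0.07), O1-C7 is 2.62 Å long (0.05).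

Where does the transition state lie? The transition state is reached at 42% of the stretch of the path in which the bonds change. The climb to it comes out as a 16.7 kcal/mol barrier in electronic energy above the complex of the two partners at B3LYP-D3(BJ)/def2-SVP in the gas phase. A second evaluation on the same geometry gives a 20.1 kcal/mol barrier in electronic energy above the complex of the two partners at ωB97M-V/def2-TZVP//B3LYP-D3(BJ)/def2-SVP in the gas phase.

How far have the two forming bonds come there? Early or late is judged here by the bond orders: on average the two forming bonds have come 37% of their way at the transition state (early under 40%, late over 60%), which makes it early; the place on the way, in per cent of the stretch, is a second measure. Which of the two, C5-C3 or O1-C7, has come further at that point? At the transition state, C5-C3 is further along than O1-C7.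

Do C5-C3 and O1-C7 change together or one after the other? Along the path C5-C3 changes before O1-C7. By what point of the stretch has each bond made half of its change? C5-C3 has made half of its change by 43% of the stretch of the path in which the bonds change, and O1-C7 has made half of its change by 65% of that stretch. The path runs in one stage.

Then C5 with C3 and O1 with C7 are the pairs to read again. 76% into the stretch of the path in which the bonds change, the electronic energy at B3LYP-D3(BJ)/def2-SVP in the gas phase stands at 3.2 kcal/mol above the complex of the two partners; C5-C3 is 1.61 Å long (bond order 0.89), O1-C7 is 1.85 Å long (0.65). From the point at 76% of that stretch the energy has 23.9 kcal/mol yet to fall to the minimum at the product end of the path. The step has a reaction energy that comes to -20.7 kcal/mol in electronic energy between the minima at the two ends of the path at B3LYP-D3(BJ)/def2-SVP in the gas phase.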